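To the forecaster, the first thing to see in these structures was an empty orbital on the alkene that should lie low. I start with the drawing that prompted that thought: `FC(F)(F)c1cccc([C:5]#[N+:6][O-:4])c1.O=C[C:1](Cl)=[CH2:8]>>O=C[C@:1]1(Cl)[O:4][N:6]=[C:5](c2cccc(C(F)(F)F)c2)[CH2:8]1`. As drawn, from left to right, this step is a 1,3-dipolar cycloaddition of a nitrile oxide to an alkene. Partner A is `[O-:4][N+:6]#[C:5]c1cccc(C(F)(F)F)c1`, which bears O4, C5 and N6, and partner B is `[CH2:8]=[C:1](Cl)C=O`, which bears C1 and C8.

I read the atoms one at a time. In partner A, C5 is triple-bonded to N6, and N6 is bonded to O4. N6 carries a formal plus charge and O4 a formal minus charge. C5 also bears an aryl ring, and that ring has a trifluoromethyl group. In partner B, C1 is double-bonded to C8. C1 carries a chlorine and a formyl group, and C8 is a methylene end.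

Now I fix the connectivity. Two bonds form: C5-C8 and O4-C1. C8-C1 drops to a single bond. The product holds a ring of five atoms: O4, N6, C5, C8 and C1. In that ring a double bond joins N6 and C5. C1 ends up with four neighbours: O4, C8, the chlorine and the formyl carbon. The path I follow is s-cis: the oxygen of the carbonyl group on C1 stands on the same side of its bond to C1 as the double bond C8-C1.

I take the barrier reasoning next. The forecaster reasoned that the filled orbital of partner A would feed the empty orbital of partner B. The forecaster thought that the aldehyde and the chlorine would stabilise that empty orbital strongly. The s-cis aldehyde should stay conjugated with the double bond, and that should bring the empty orbital down further. The forecaster concluded that this should keep the barrier down.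

I move to the lengths. The forecaster reasoned that C5-C8 would carry the main orbital interaction. It reasoned that C5-C8 should be the more advanced of the two new bonds. The forecaster argued that the chlorine and the formyl group on C1 would keep O4 further off.

That leaves the look of the saddle point. The forecaster judged that the reaction would release energy and that the forming bonds would still be long there, so it inferred an early transition state.

I put the orbitals aside and open the calculation. I begin with the saddle point itself. The optimised structure has a single imaginary frequency of 376i cm-1. I check one new bond at a time. The calculation places C5-C8 at 2.14 Å at the transition state. The forecast of 2.15 Å for C5-C8 turned out 0.01 Å too long, which counts as a hit. I move to the other bond, with O4-C1 at 2.49 Å. The forecast of 2.45 Å for O4-C1 turned out 0.04 Å too short, which counts as a hit. For scale, the finished ring has C5-C8 at 1.51 Å at the product end of the path and O4-C1 at 1.41 Å. I look at the motion across the saddle point. Of the stretching of the two forming bonds in the imaginary mode, C5-C8 makes up 74%.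

How high is the climb? Here the level is ωB97M-V/def2-TZVP//B3LYP-D3(BJ)/def2-SVP in the gas phase, energies are told in electronic energy and a barrier is measured from the complex of the two partners, save where something else is named. The calculation gives a barrier of 15.6 kcal/mol at ωB97M-V/def2-TZVP//B3LYP-D3(BJ)/def2-SVP in the gas phase, in electronic energy, above the complex of the two partners. The blind forecast of 14.0 kcal/mol for the barrier in electronic energy above the complex of the two partners at ωB97M-V/def2-TZVP//B3LYP-D3(BJ)/def2-SVP in the gas phase turned out 1.6 kcal/mol too low, which counts as a hit. I commit to that height and look at the whole path. Its two ends are separated by a reaction energy of -46.3 kcal/mol at ωB97M-V/def2-TZVP//B3LYP-D3(BJ)/def2-SVP in the gas phase, in electronic energy, between the minima at the two ends of the path.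

Next I ask where the electrons stand. By bond order is meant the Wiberg bond order in the IAO basis, by charge the IAO charge, at B3LYP-D3(BJ)/def2-SVP. Partner A has given up 0.04 e of charge at the transition state, and partner B has taken up 0.04 e of charge at the transition state. On O4 I find a charge of -0.35 e on O4 at the reactant end of the path, then a charge of -0.28 e on O4 at the transition state.

How far have the bonds come? The saddle point holds a bond order of 0.33 for C5-C8 and a bond order of 0.15 for O4-C1. The bonds already present in the partners stand at a bond order of 2.04 for C5-N6, a bond order of 1.56 for C8-C1 and a bond order of 1.45 for O4-N6. C5-C8 has made 33% of its change in bond order, and O4-C1 has made 15% of its change in bond order. Along the path O4-C1 lags behind C5-C8. The pair of new bonds has a synchronicity of 0.61 at the transition state. Along the path the bonds change in one stage. On average the two forming bonds stand at 24% of their change in bond order at the transition state. The blind forecast that the transition state would be early holds: the saddle point is early.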